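`COc1cccc([C:5]2=[C:7](C)[CH2:1][S:2](=O)(=O)[CH2:6]2)c1`

Which bonds have to be made and broken among C1, S2, C6, C5 and C7 can be read from the reaction as drawn: `COc1cccc([C:5]2=[C:7](C)[CH2:1][S:2](=O)(=O)[CH2:6]2)c1>>COc1cccc([C:5]([C:7](C)=[CH2:1])=[CH2:6])c1.O=[S:2]=O`. As drawn, from left to right, this step is a cheletropic loss of sulfur dioxide from a 3-sulfolene to a diene.

The reactant is a neutral five-membered ring of four carbons and one sulfur, running from C5 through C7, C1, S2 and C6 and back to C5. The one double bond of this ring joins C5 and C7. S2 carries two oxygens, each drawn with a double bond, and its two remaining bonds run to the ring methylene carbons C1 and C6. C7 bears a methyl group and is joined to C1. C5 bears a benzene ring and is joined to C6, and that benzene ring has a methoxy group meta to its point of attachment. The two methylene carbons therefore differ as drawn: C1 stands beside the methyl-bearing carbon, C6 beside the aryl-bearing carbon.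

The two bonds to sulfur, C1-S2 and C6-S2, are the two that break, and the five-membered ring is lost with them. No new bond appears between atoms that were unconnected: C1 and C7, C5 and C6, and C7 and C5 are neighbours in the reactant already. C1-C7 rises to a double bond, C5-C6 rises to a double bond, and C7-C5 drops to a single bond. S2 leaves with its two oxygens as sulfur dioxide. The organic product is an open chain with methylene ends at C1 and C6, the methyl group on C7 and the aryl group on C5. No hydrogen moves between atoms, and the methoxy group and benzene ring take no part in the bond changes as drawn.

The geometries come from B3LYP-D3(BJ)/def2-SVP; the barriers, electronic energies in the gas phase, count from the reactant at its lowest located minimum. 19.7 kcal/mol at B3LYP-D3(BJ)/def2-SVP, 26.5 kcal/mol at B3LYP-D3(BJ)/def2-TZVP: this step's barrier moves by +6.8 kcal/mol between the two. In its class, 477 steps computed alike, the same change comes to +5.2 kcal/mol in the median and to between +3.7 kcal/mol and +6.3 kcal/mol in eight of ten: this step lies over the upper end of that span. Add the class's median to a barrier at B3LYP-D3(BJ)/def2-SVP: in eight of ten or more of these steps the sum lay within 1.5 kcal/mol of the barrier at B3LYP-D3(BJ)/def2-TZVP; on a next step of the class allow for as much. This step's own sum, 24.9 kcal/mol, misses its barrier at B3LYP-D3(BJ)/def2-TZVP by 1.6 kcal/mol: more than the allowance. This step's barrier is better taken from ωB97M-V/def2-TZVP, which on the same geometries gives 34.4 kcal/mol.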